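What does the drawn reaction ask for? The forecaster thought of an internal displacement coupled to loss of carbon dioxide. The whole step is `C[C@@H:6]1C[NH:8][C:4](=O)[O:9]1>>O=[C:4]=[O:9].C[C@@H:6]1C[NH:8]1`. The reactant `C[C@@H:6]1C[NH:8][C:4](=O)[O:9]1` is a five-membered ring in which N8 and O9 both sit on the carbonyl carbon C4, and O9 is also bonded to C6, the carbon that bears the methyl group. In the products C6-N8 forms, C6-O9 breaks and N8-C4 breaks. What is left is `O=[C:4]=[O:9]` beside the three-membered ring `C[C@@H:6]1C[NH:8]1`. The reacting atoms C6, N8, C4 and O9 make up a ring of four atoms at the saddle point.

How costly should this be? The forecaster reasoned that the nitrogen lone pair is shared with the carbonyl group in the reactant and that this sharing would have to be given up. It argued that three bonds would have to change at once. It also held that N8 would reach C6 at a poor angle for a displacement. The forecaster judged that the methyl group on C6 would help a partial positive charge there without changing the cost by much. From these points it expected a high barrier.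

What should the saddle point look like? The forecaster assumed that a step which builds a small ring and reorganises several bonds would have a late transition state, close to the products in shape. It pictured C6-O9 as stretched past the middle of its breaking. The forecaster thought that N8-C4 would be considerably stretched as well, yet would stay the shorter of the two. Its reason was that the carbonyl carbon should keep some hold on the nitrogen until the new bond to C6 is substantially made.

What geometry does the calculation give? The saddle point shows C6-N8 at 2.09 Å and C6-O9 at 2.49 Å and N8-C4 at 1.49 Å at the transition state.

How far has each bond come in that picture? A word on the measures: charges are IAO charges and bond orders are Wiberg bond orders in the IAO basis, at B3LYP-D3(BJ)/def2-SVP on the data set's geometries. On the bond to oxygen, C6-O9 stands at 81% of its change in bond order at the transition state. On the new bond, C6-N8 stands at 39% of its change in bond order. On the bond to the carbonyl carbon, N8-C4 stands at 25% of its change in bond order. Setting the two breaking bonds side by side, the bond order of N8-C4 at the transition state, 0.86, is larger than that of C6-O9, 0.18. The calculation also gives a C4-O9 bond order of 1.42 at the transition state. On the average over the bonds, the three forming and breaking bonds have made 48% of their change in bond order on average, and the calculation assigns a synchronicity of 0.66 at the transition state.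

Where does the charge sit? The calculation puts a charge of -0.58 e on O9 at the transition state and a charge of 0.11 e on C6.

How high is the saddle point? A note on convention comes before the energies: what follows is electronic energy at B3LYP-D3/TZVP in the gas phase wherever nothing else is named, with each barrier counted from the reactant as the data set optimised it on its own. The energies are the RGD1 data set's own, at B3LYP-D3/TZVP; the set assigned the saddle point to this reaction with a trained classifier and reports no path followed from it at a DFT level; bond orders and charges are ours, at B3LYP-D3(BJ)/def2-SVP on the data set's geometries. The calculation gives a barrier of 67.0 kcal/mol in electronic energy at B3LYP-D3/TZVP in the gas phase (above the reactant as the data set optimised it on its own). For the two sides it gives a reaction energy of 21.8 kcal/mol in electronic energy at B3LYP-D3/TZVP in the gas phase (between the molecules of the two sides, each as the data set optimised it on its own). For the way back it gives a reverse barrier of 45.2 kcal/mol in electronic energy at B3LYP-D3/TZVP in the gas phase (above the separate products, each as the data set optimised it on its own).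

What became of the guesses? On the height: the blind forecast of 62.0 kcal/mol for the barrier in electronic energy at B3LYP-D3/TZVP in the gas phase (above the reactant as the data set optimised it on its own) came out 5.0 kcal/mol too low. On the position of the saddle point: the blind forecast that the transition state would be late does not hold: this is a central transition state. On the bond to oxygen: the blind forecast of 2.05 Å for C6-O9 at the transition state came out 0.44 Å too short. On the bond to the carbonyl carbon: the forecast of 1.85 Å for N8-C4 came out 0.36 Å too long.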